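Let us put the step on the board: `CN(C)/[CH:8]=[CH:1]/[CH:7]=[CH2:3].FC[CH:4]=[O:5]>>CN(C)[C@@H:8]1[CH:1]=[CH:7][CH2:3][C@H:4](CF)[O:5]1`. C8 carries the dimethylamino group and stands at one end of the chain C8, C1, C7, C3. C3, at the other end, is a bare methylene end. C4 is the aldehyde carbon, with the fluoromethyl group on it and O5 doubly bonded to it. Two new bonds close the product: C3-C4 and C8-O5. C7-C1 rises to a double bond, while C1-C8, C3-C7 and C4-O5 each drop to a single bond. The product as drawn is a six-membered ring that holds one oxygen. As drawn, from left to right, this step is a hetero-Diels-Alder reaction of a diene with a heterodienophile. The transition state here is endo, and its reacting atoms form a ring of six atoms.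

Now, what do we mean when we say the barrier of this step? Which kind of energy do we quote for this one saddle point, and from which starting point do we count it?

Unless something else is named, an energy here is an electronic energy at ωB97M-V/def2-TZVP on geometries from B3LYP-D3(BJ)/def2-SVP in the gas phase and a barrier is counted from the separated molecules. We begin with the electronic energy, where the calculation gives a barrier that comes to 9.9 kcal/mol above the separated molecules, in electronic energy at ωB97M-V/def2-TZVP//B3LYP-D3(BJ)/def2-SVP in the gas phase. Next on the board comes a barrier that comes to 12.6 kcal/mol above the separated molecules, in electronic energy with zero-point energy at ωB97M-V/def2-TZVP//B3LYP-D3(BJ)/def2-SVP in the gas phase. Then we write a barrier that comes to 11.6 kcal/mol above the separated molecules, in enthalpy at ωB97M-V/def2-TZVP//B3LYP-D3(BJ)/def2-SVP in the gas phase.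

The free energy of activation is the free-energy gap between the saddle point and the chosen starting point at a given temperature and standard state, the quantity that enters the rate constant. The harmonic treatment gives a barrier that comes to 25.6 kcal/mol above the separated molecules, in free energy (harmonic, 1 atm) at ωB97M-V/def2-TZVP//B3LYP-D3(BJ)/def2-SVP in the gas phase. Now for the low modes, where we have a barrier that comes to 26.3 kcal/mol above the separated molecules, in free energy (low modes after Grimme, 1 atm) at ωB97M-V/def2-TZVP//B3LYP-D3(BJ)/def2-SVP in the gas phase. Moving to the other standard state, the harmonic treatment gives a barrier that comes to 23.7 kcal/mol above the separated molecules, in free energy (harmonic, 1 M) at ωB97M-V/def2-TZVP//B3LYP-D3(BJ)/def2-SVP in the gas phase. With the low modes treated after Grimme, that standard state gives a barrier that comes to 24.4 kcal/mol above the separated molecules, in free energy (low modes after Grimme, 1 M) at ωB97M-V/def2-TZVP//B3LYP-D3(BJ)/def2-SVP in the gas phase.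

From where else can we count? So far our zero has been the separated molecules. The two partners also form a complex at the reactant end of the path, and that minimum is a starting point of its own. From it the calculation has a barrier that comes to 13.8 kcal/mol above the complex of the two partners, in electronic energy at ωB97M-V/def2-TZVP//B3LYP-D3(BJ)/def2-SVP in the gas phase. For the same complex we also write a barrier that comes to 16.9 kcal/mol above the complex of the two partners, in free energy (low modes after Grimme, 1 atm) at ωB97M-V/def2-TZVP//B3LYP-D3(BJ)/def2-SVP in the gas phase. How far apart do the two zeros lie? Counted from the complex of the two partners the barrier in electronic energy at B3LYP-D3(BJ)/def2-SVP in the gas phase is 6.1 kcal/mol higher than counted from the separated molecules. One caution: in a basis of this size each partner borrows the other's basis functions once the two are close, which lowers the complex and the transition state by a few kcal/mol against the separated molecules (basis-set superposition).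

Where does the step lead? The path ends at `CN(C)[C@@H]1C=CC[C@H](CF)O1`. We note a reaction energy that comes to -22.3 kcal/mol between the minima at the two ends of the path, in electronic energy at ωB97M-V/def2-TZVP//B3LYP-D3(BJ)/def2-SVP in the gas phase. We also note a reaction energy that comes to -18.3 kcal/mol between the minima at the two ends of the path, in electronic energy at B3LYP-D3(BJ)/def2-SVP in the gas phase.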